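`CO[C:5]1=[CH:8][C@@H:2]2[C:6](=O)[O:7][C@H:10]1[C:4](C)=[C:11]2SC>>CO[c:5]1[cH:8][cH:2][c:11](SC)[c:4](C)[cH:10]1.O=[C:6]=[O:7]`

`CO[C:5]1=[CH:8][C@@H:2]2[C:6](=O)[O:7][C@H:10]1[C:4](C)=[C:11]2OC>>CO[c:5]1[cH:8][cH:2][c:11](OC)[c:4](C)[cH:10]1.O=[C:6]=[O:7]`

Read from left to right, both reactions drawn here are of one class: each is a retro-Diels-Alder loss of carbon dioxide from the bicyclic adduct of a 2-pyrone and an alkyne.

The methylthio member and the methoxy member are built on the same bicyclic skeleton. A six-membered carbon ring runs through C2, C8, C5, C10, C4 and C11, with C2 and C10 as its bridgeheads. These two atoms are also spanned by a two-atom bridge: the carbonyl carbon C6, bonded to C2, and the ring oxygen O7, bonded to C10. The carbon ring holds two double bonds, C8-C5 and C11-C4. In both members C5 carries a methoxy group, C4 carries a methyl group, and C2, C8 and C10 each carry one hydrogen. In both reactions two bonds break, C2-C6 and C10-O7. The bridge leaves as carbon dioxide, made up of C6, O7 and the carbonyl oxygen, and the six-membered ring remains as a benzene ring with its substituents in place. The one group that differs is the substituent on C11: a methylthio group in the methylthio member, a methoxy group in the methoxy member. No bond to C11 breaks. C11 stands next to the bridgehead C2, whose bond to C6 breaks.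

The zero of both barriers is the reactant at its lowest located minimum; at 1.0 kcal/mol or less a gap counts as too close to call; every barrier below is computed at B3LYP-D3(BJ)/def2-SVP in the gas phase; one set of geometries, from B3LYP-D3(BJ)/def2-SVP, serves both kinds of energy, and the harmonic frequencies come from there too; a free energy here means 298.15 K and an ideal gas at 1 atm for every molecule.

The methylthio member's barrier stands at 15.1 kcal/mol and the methoxy member's at 12.6 kcal/mol in electronic energy; the gap is 2.5 kcal/mol, and the lower barrier is the methoxy member's.

For the methylthio member the barrier in free energy is 13.5 kcal/mol, for the methoxy member it is 10.9 kcal/mol; between the two lies a gap of 2.6 kcal/mol, the methoxy member being the lower.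

Going from electronic energy to free energy, the barrier of the methylthio member moves by -1.6 kcal/mol, that of the methoxy member by -1.7 kcal/mol; the gap, the methoxy member's barrier less the methylthio member's, goes from -2.5 kcal/mol to -2.6 kcal/mol: a move of 0.1 kcal/mol.

With 329 pairs of 247 reactions of this class counted, the median size of a barrier's move is 1.9 kcal/mol, that of a gap's move 0.2 kcal/mol; 0.4 kcal/mol or less is the move of eight gaps in ten; the order that is called in electronic energy, in 129 pairs, stands in free energy in 103, is turned round in none and is too close to call in 26; this pair is among those counted.

As for a further pair of this class, the gap in free energy is estimated as the gap in electronic energy, plus or minus 0.4 kcal/mol in eight cases of ten; the barriers themselves move at least twice as far: 1.9 kcal/mol in the median against 0.2 kcal/mol; what is counted is what the change of the kind of energy does to a pair's gap, not the error of the harmonic treatment.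

For this pair the gap's move is 0.1 kcal/mol: within the 0.4 kcal/mol that covers eight cases of ten; and the order stands: the lower barrier is the methoxy member's in electronic energy and in free energy.

How often such an estimate holds was counted on some computed cases of the class; for further cases it may hold less often.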